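The two reactants are `[CH:2]#[N+:7][O-:1]` and `CCO[C:5]1=[CH:3]C(=O)CCC1`. In the first, the terminal carbon C2 carries one hydrogen and is joined to N7, which bears the formal positive charge, and N7 is joined to O1, which bears the formal negative charge. In the second, a six-membered ring holds the double bond C5-C3. C5 carries the ethoxy group and a ring methylene. C3 carries one hydrogen and sits next to the ring carbonyl carbon. The product `CCO[C@@:5]12[CH:2]=[N:7][O:1][C@@H:3]1C(=O)CCC2` shows what has to happen. C2-C5 forms and O1-C3 forms, so an additional ring is fused onto the old one along the bond between C5 and C3. C2-N7 drops to a double bond, and C5-C3 drops to a single bond. C5 ends with four substituents other than hydrogen, the ethoxy oxygen among them. At the transition state the reacting atoms form a ring of five atoms.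

The forecaster reasoned that both new bonds would close in one go. It reasoned that the ethoxy group pushes electrons into the double bond while the ketone pulls them out. The forecaster argued that the addition should eat into this conjugation, and that building a fully substituted carbon in a fused bicycle should cost something too. Both effects were expected to set the barrier above that of a plain terminal alkene. The forecaster thought that the small dipole would keep the increase limited. For the reaction energy, the forecaster reasoned that two new sigma bonds in place of two pi bonds should release much energy, and that the lost conjugation and the cis-fused bicycle should trim the release.

An energy needs its convention: barriers are counted from the separated molecules; unless something else is named they are given in electronic energy, in the gas phase, at ωB97M-V/def2-TZVP//B3LYP-D3(BJ)/def2-SVP. For the saddle point the calculation gives a barrier in electronic energy above the separated molecules at ωB97M-V/def2-TZVP//B3LYP-D3(BJ)/def2-SVP in the gas phase that comes to 25.7 kcal/mol. Against this value, the blind forecast of 14.0 kcal/mol for the barrier in electronic energy above the separated molecules at ωB97M-V/def2-TZVP//B3LYP-D3(BJ)/def2-SVP in the gas phase was 11.7 kcal/mol too low. Across the whole step the calculation finds a reaction energy in electronic energy between the separate, relaxed molecules of the two sides at ωB97M-V/def2-TZVP//B3LYP-D3(BJ)/def2-SVP in the gas phase that comes to -32.7 kcal/mol. The blind forecast of -38.0 kcal/mol for the reaction energy in electronic energy between the separate, relaxed molecules of the two sides at ωB97M-V/def2-TZVP//B3LYP-D3(BJ)/def2-SVP in the gas phase was 5.3 kcal/mol too low.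

The starting point of the count is the next setting. The two partners can form a complex on their way to the saddle point, and from there the same saddle point has a barrier in electronic energy above the complex of the two partners at ωB97M-V/def2-TZVP//B3LYP-D3(BJ)/def2-SVP in the gas phase that comes to 33.6 kcal/mol. With the geometry's own method, counted from the complex of the two partners the barrier in electronic energy at B3LYP-D3(BJ)/def2-SVP in the gas phase is 11.1 kcal/mol higher than counted from the separated molecules. Keep basis-set superposition in mind: with a double-zeta basis, partners that sit close use each other's basis functions, so the complex and the saddle point both come out a few kcal/mol too low relative to the separated molecules.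

The level of theory comes next: keeping the structures of the saddle point and of the minima on both sides as B3LYP-D3(BJ)/def2-SVP gave them, the barrier in electronic energy above the separated molecules in the gas phase is 20.9 kcal/mol at B3LYP-D3(BJ)/def2-SVP, 23.7 kcal/mol at B3LYP-D3(BJ)/def2-TZVP, 26.3 kcal/mol at M06-2X/6-311+G(d,p), 21.0 kcal/mol at PBE0-D3(BJ)/def2-SVP and 25.7 kcal/mol at ωB97M-V/def2-TZVP. As for the basis set alone, going from B3LYP-D3(BJ)/def2-SVP to B3LYP-D3(BJ)/def2-TZVP//B3LYP-D3(BJ)/def2-SVP, in electronic energy in the gas phase, raises the barrier, counted from the separated molecules, by 2.7 kcal/mol. With another functional, going from B3LYP-D3(BJ)/def2-SVP to M06-2X/6-311+G(d,p)//B3LYP-D3(BJ)/def2-SVP, in electronic energy in the gas phase, raises the barrier, counted from the separated molecules, by 5.3 kcal/mol. In the remaining case, going from B3LYP-D3(BJ)/def2-SVP to PBE0-D3(BJ)/def2-SVP//B3LYP-D3(BJ)/def2-SVP, in electronic energy in the gas phase, moves the barrier, counted from the separated molecules, by 0.1 kcal/mol, which counts as about the same.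

The medium is the final setting. In the calculation, going from the gas phase to a conductor-like polarizable continuum model of acetonitrile at B3LYP-D3(BJ)/def2-SVP, in electronic energy, raises the barrier, counted from the separated molecules, by 1.8 kcal/mol. With the other model of the same solvent, going from the gas phase to the SMD (solvation model based on density) continuum model of acetonitrile at B3LYP-D3(BJ)/def2-SVP, in electronic energy, raises the barrier, counted from the separated molecules, by 1.1 kcal/mol. For the second solvent, going from the gas phase to the SMD (solvation model based on density) continuum model of toluene at B3LYP-D3(BJ)/def2-SVP, in electronic energy, raises the barrier, counted from the separated molecules, by 1.3 kcal/mol.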